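I start from the drawing, `CC(=O)[C:6](C[CH2:5]/[C:3](C)=[N:8]\[H])=[CH2:9]`. C6 carries an acetyl group, a double bond to the methylene C9, and a methylene that leads on to C5. C5 is bonded to C3. C3 bears a methyl group and is doubly bonded to N8, and N8 holds H8. That is all I need to place the atoms.

Now the products, `CC(=O)[C:6]1([CH3:9])C[CH2:5]1` and `C[C:3]#[N:8]`. H8 ends on C9: the C9-H8 bond forms and the N8-H8 bond breaks. C5 ends on C6: the C5-C6 bond forms and the C5-C3 bond breaks. C5, C6 and the methylene between them are then joined in a circle, so a ring of three carbons closes. C6-C9 drops to a single bond, and C9 is now a methyl group. C3 keeps its methyl group and N8, and leaves as the nitrile, with C3-N8 rising to a triple bond. At the saddle point the reacting atoms form a ring of six atoms: C9, H8, N8, C3, C5, C6. I commit to that.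

Next I need energies, and a convention for them: energies are given in electronic energy at B3LYP-D3(BJ)/def2-SVP in the gas phase, unless something else is named, and a barrier is counted from the minimum at the reactant end of the path.

The geometries stay as they are. What does the dispersion term do to the barrier? What does each other level do to it? How high is the barrier at each?

Dispersion comes up now: at B3LYP-D3(BJ)/def2-SVP, in electronic energy, the D3(BJ) dispersion term lowers the barrier, counted from the minimum at the reactant end of the path, by 1.6 kcal/mol.

On to another level: going from B3LYP-D3(BJ)/def2-SVP to M06-2X/def2-TZVP//B3LYP-D3(BJ)/def2-SVP, in electronic energy in the gas phase, raises the barrier, counted from the minimum at the reactant end of the path, by 5.7 kcal/mol.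

One level remains: going from B3LYP-D3(BJ)/def2-SVP to ωB97M-V/def2-TZVP//B3LYP-D3(BJ)/def2-SVP, in electronic energy in the gas phase, raises the barrier, counted from the minimum at the reactant end of the path, by 7.5 kcal/mol.

The shifts are in hand. Now the heights themselves, level by level: with the saddle point and the minima on both sides kept as optimised at B3LYP-D3(BJ)/def2-SVP, the barrier in electronic energy above the minimum at the reactant end of the path in the gas phase comes to 69.1 kcal/mol at B3LYP-D3(BJ)/def2-SVP, 70.7 kcal/mol at B3LYP/def2-SVP, 74.9 kcal/mol at M06-2X/def2-TZVP and 76.7 kcal/mol at ωB97M-V/def2-TZVP.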